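What happens to the barrier of a ketene's ring closure with an aldehyde when the fluorine on the ketene is swapped for a bromine?

Let us begin with what the drawings show. The fluoro member joins `O=[C:7]=[CH:1]F` to the aldehyde `[O:9]=[CH:8]CC1CCCC1`, and the bromo member joins `O=[C:7]=[CH:1]Br` to that same aldehyde. The halogen is the one difference, and it stands on C1, the terminal carbon of the ketene. C1 is itself a reacting atom: it gains a bond to C8, the aldehyde carbon, which carries the cyclopentylmethyl group. Its neighbour C7, the central ketene carbon, takes the aldehyde oxygen O9. So two bonds form, C1-C8 and C7-O9, while C1-C7 and C8-O9 each drop to a single bond. The product of the fluoro member, `O=C1O[C@@H](CC2CCCC2)[C@@H]1F`, holds a four-membered ring.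

Before any calculation, the forecaster reasoned that the halogen would act mostly through electronic effects. The forecaster argued that fluorine would make C7 a more inviting electrophile by its stronger inductive pull. It reasoned that bromine would withdraw less by induction and would smooth out a growing negative charge on the adjacent carbon better. The forecaster judged that the pull on C7 would outweigh this. The forecaster expected the fluoro member to have the lower barrier, and it guessed a size for the gap to the bromo member.

The level is ωB97M-V/def2-TZVP//B3LYP-D3(BJ)/def2-SVP in the gas phase and the energies are given in electronic energy, unless something else is named; a barrier is counted from the complex of the two partners. The blind forecast that the fluoro member would have the lower barrier holds: the barrier in electronic energy above the complex of the two partners at ωB97M-V/def2-TZVP//B3LYP-D3(BJ)/def2-SVP in the gas phase for the fluoro member, 17.2 kcal/mol, is lower than that for the bromo member, 22.6 kcal/mol. On the size of the gap, the blind forecast of 2.0 kcal/mol for the gap by which the fluoro member would lie below the other, both barriers taken in electronic energy above the complex of the two partners at ωB97M-V/def2-TZVP//B3LYP-D3(BJ)/def2-SVP in the gas phase, came out 3.4 kcal/mol too small. In the calculation, the barrier in electronic energy above the complex of the two partners at ωB97M-V/def2-TZVP//B3LYP-D3(BJ)/def2-SVP in the gas phase of the bromo member lies 5.4 kcal/mol above that of the fluoro member.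

Now let us look at each transition state. The halogen stands on C1, and C1 is one end of C1-C8. That bond comes up now. In the optimised structures, C1-C8 at the transition state of the fluoro member, 2.49 Å, is longer than that bond at the transition state of the bromo member, 2.39 Å. Then we move one atom along from C1, to the bond at C7: C7-O9 at the transition state of the bromo member, 1.71 Å, is shorter than that bond at the transition state of the fluoro member, 1.75 Å.

A word on convention: by bond order is meant the Wiberg bond order in the IAO basis, at B3LYP-D3(BJ)/def2-SVP. With that settled, on average the two forming bonds stand at 31% of their change in bond order at the transition state of the fluoro member, and on average the two forming bonds stand at 36% of their change in bond order at the transition state of the bromo member. For the place of the saddle point on the path, the transition state is early in both members. How evenly do the two bonds change? Here the synchronicity at the transition state of the fluoro member, 0.71, and that at the transition state of the bromo member, 0.73, are about the same. At the end of the step, the reaction energy in electronic energy between the minima at the two ends of the path at ωB97M-V/def2-TZVP//B3LYP-D3(BJ)/def2-SVP in the gas phase for the bromo member, -31.2 kcal/mol, is higher than that for the fluoro member, -39.3 kcal/mol.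

How do the barrier and the C1-C8 distance at the transition state go together in this pair?

In this pair the lower barrier in electronic energy above the complex of the two partners at ωB97M-V/def2-TZVP//B3LYP-D3(BJ)/def2-SVP in the gas phase goes with the longer C1-C8 distance at the transition state.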